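`C[N:6]=[N+:5]=[N-:8].CC(=O)[C:3]#[CH:2]`

Two bonds have to be made, N6-C3 and N8-C2, in this reaction: `C[N:6]=[N+:5]=[N-:8].CC(=O)[C:3]#[CH:2]>>CC(=O)[c:3]1[n:6](C)[n:5][n:8][cH:2]1`. No bond in the drawing has to come apart. N6 carries the methyl group. C3 carries the acetyl group, and C2 carries the hydrogen. I close the chain N6, N5, N8, C2, C3 and get a five-membered ring. The step drawn here, read from left to right, is a 1,3-dipolar cycloaddition of an azide to an alkyne.

Between the separated molecules and that ring lies a saddle point. I take its structure and the minima on both sides as optimised at B3LYP-D3(BJ)/def2-SVP. Every other level is a single point on those structures. I fix my convention before I touch an energy: here the level is B3LYP-D3(BJ)/def2-SVP in the gas phase, energies are told in electronic energy and a barrier is measured from the separated molecules, save where something else is named. Three questions are open. What does each other level do to the barrier? How high is the barrier at each level? What reaction energy does each level give?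

I take the shifts now. I start with the level whose name differs from the geometry's own in the basis set alone. Going from B3LYP-D3(BJ)/def2-SVP to B3LYP-D3(BJ)/6-31G(d)//B3LYP-D3(BJ)/def2-SVP, in electronic energy in the gas phase, moves the barrier, counted from the separated molecules, by 0.9 kcal/mol: the two values count as about the same. Next I keep that basis set and change the functional. Going from B3LYP-D3(BJ)/def2-SVP to M06-2X/6-31G(d)//B3LYP-D3(BJ)/def2-SVP, in electronic energy in the gas phase, raises the barrier, counted from the separated molecules, by 3.4 kcal/mol. The last level has another functional and another basis set. Going from B3LYP-D3(BJ)/def2-SVP to ωB97M-V/def2-TZVP//B3LYP-D3(BJ)/def2-SVP, in electronic energy in the gas phase, raises the barrier, counted from the separated molecules, by 5.7 kcal/mol.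

Now the barriers themselves, in the same order. My starting entry is a barrier of 10.0 kcal/mol at B3LYP-D3(BJ)/def2-SVP in the gas phase, in electronic energy, above the separated molecules. The basis set change gives me a barrier of 9.1 kcal/mol at B3LYP-D3(BJ)/6-31G(d)//B3LYP-D3(BJ)/def2-SVP in the gas phase, in electronic energy, above the separated molecules. The change of functional gives me a barrier of 13.4 kcal/mol at M06-2X/6-31G(d)//B3LYP-D3(BJ)/def2-SVP in the gas phase, in electronic energy, above the separated molecules. The final entry is a barrier of 15.7 kcal/mol at ωB97M-V/def2-TZVP//B3LYP-D3(BJ)/def2-SVP in the gas phase, in electronic energy, above the separated molecules.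

I turn to the far end of the step, the ring itself. I write down the same four entries for it. The calculation opens with a -81.7 kcal/mol reaction energy at B3LYP-D3(BJ)/def2-SVP in the gas phase, in electronic energy, between the separate, relaxed molecules of the two sides. Beside it I put a -82.6 kcal/mol reaction energy at B3LYP-D3(BJ)/6-31G(d)//B3LYP-D3(BJ)/def2-SVP in the gas phase, in electronic energy, between the separate, relaxed molecules of the two sides. The third entry is a -87.0 kcal/mol reaction energy at M06-2X/6-31G(d)//B3LYP-D3(BJ)/def2-SVP in the gas phase, in electronic energy, between the separate, relaxed molecules of the two sides. I close the list with a -80.9 kcal/mol reaction energy at ωB97M-V/def2-TZVP//B3LYP-D3(BJ)/def2-SVP in the gas phase, in electronic energy, between the separate, relaxed molecules of the two sides.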